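The case under discussion is `CCC/[C:6]([CH:9]=[O:5])=[C:2](\C)[CH3:4]>>CCC/[C:6](=[CH:9]/[OH:5])[C:2](C)=[CH2:4]`. On the left stands an enal. C9 is an aldehyde carbon, double-bonded to O5 and joined to C6. C6 carries a propyl chain and is double-bonded to C2. C2 carries two methyl groups, and one of these is C4, the carbon that holds H4. C4 and O5 are thus the two ends of the chain C4, C2, C6, C9, O5.

As drawn, one bond forms and one breaks: H4-O5 forms and H4-C4 breaks. Along the chain between them, the drawing changes every link. C4-C2 rises to a double bond, C2-C6 drops to a single bond, C6-C9 rises to a double bond, and C9-O5 drops to a single bond. The propyl chain on C6 and the second methyl group on C2 keep their bonds as drawn. On the right, O5 carries the former H4 as a hydroxyl group and C4 has become a methylene end.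

The step drawn here, read from left to right, is a [1,5] sigmatropic shift of hydrogen from a methyl group, cis to the carbonyl group, to the oxygen of an enone or enal, giving a dienol.

The saddle point and the minima on both sides were optimised at B3LYP-D3(BJ)/def2-SVP in the gas phase, and every other level in this discussion is a single point on those geometries. Two questions are open. How high does the saddle point stand above the enal at each level? And what separates the enal from the dienol at each level?

The level is B3LYP-D3(BJ)/def2-SVP in the gas phase, the energies are given in electronic energy and a barrier is counted from the reactant at its lowest located minimum, unless something else is named. At the level of the geometry, the calculation gives a 26.7 kcal/mol barrier at B3LYP-D3(BJ)/def2-SVP in the gas phase, in electronic energy, above the reactant at its lowest located minimum. The first single point yields a 30.2 kcal/mol barrier at B3LYP-D3(BJ)/6-31G(d)//B3LYP-D3(BJ)/def2-SVP in the gas phase, in electronic energy, above the reactant at its lowest located minimum. The second comes to a 27.8 kcal/mol barrier at B3LYP-D3(BJ)/def2-TZVP//B3LYP-D3(BJ)/def2-SVP in the gas phase, in electronic energy, above the reactant at its lowest located minimum. The third single point yields a 29.8 kcal/mol barrier at ωB97X-D/6-311+G(d,p)//B3LYP-D3(BJ)/def2-SVP in the gas phase, in electronic energy, above the reactant at its lowest located minimum.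

The same four levels can be asked about the two minima alone. For the enal and the dienol, the level of the geometry gives a reaction energy of 9.3 kcal/mol at B3LYP-D3(BJ)/def2-SVP in the gas phase, in electronic energy, between the reactant and the product, each at its lowest located minimum. The first single point yields a reaction energy of 13.0 kcal/mol at B3LYP-D3(BJ)/6-31G(d)//B3LYP-D3(BJ)/def2-SVP in the gas phase, in electronic energy, between the reactant and the product, each at its lowest located minimum. The second comes to a reaction energy of 8.3 kcal/mol at B3LYP-D3(BJ)/def2-TZVP//B3LYP-D3(BJ)/def2-SVP in the gas phase, in electronic energy, between the reactant and the product, each at its lowest located minimum. The third single point yields a reaction energy of 8.2 kcal/mol at ωB97X-D/6-311+G(d,p)//B3LYP-D3(BJ)/def2-SVP in the gas phase, in electronic energy, between the reactant and the product, each at its lowest located minimum.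

What remains is the size of each shift at the saddle point, taken level by level in the same order. For the first single point, in electronic energy in the gas phase, the change from B3LYP-D3(BJ)/def2-SVP to B3LYP-D3(BJ)/6-31G(d)//B3LYP-D3(BJ)/def2-SVP raises the barrier, counted from the reactant at its lowest located minimum, by 3.5 kcal/mol. For the second, in electronic energy in the gas phase, the change from B3LYP-D3(BJ)/def2-SVP to B3LYP-D3(BJ)/def2-TZVP//B3LYP-D3(BJ)/def2-SVP raises the barrier, counted from the reactant at its lowest located minimum, by 1.1 kcal/mol. For the third, in electronic energy in the gas phase, the change from B3LYP-D3(BJ)/def2-SVP to ωB97X-D/6-311+G(d,p)//B3LYP-D3(BJ)/def2-SVP raises the barrier, counted from the reactant at its lowest located minimum, by 3.1 kcal/mol.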